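What can be read off the drawing before any energy is known? The ethyl member is drawn as `CC[CH:2]=[N+:9]=[N-:4].CC[C:1]#[C:8]C>>CC[C@H:2]1[N:9]=[N:4][C:1](CC)=[C:8]1C`. C2, the carbon end of the diazo unit, carries an ethyl group and one hydrogen. Across from it, C8 of the alkyne carries a methyl group and C1 an ethyl group. The methoxycarbonyl member keeps this alkyne and puts a methoxycarbonyl group on C2 in place of the ethyl group, as in `COC(=O)[CH:2]=[N+:9]=[N-:4]`. The change therefore sits directly on an atom that gains a bond. Two bonds form, C2-C8 and N4-C1. The product holds a ring of five atoms.

What should such a change do to the barrier? The forecaster reasoned that the ethyl group would give electron density to C2 and raise the filled orbital of the dipole. The forecaster expected the ester group to pull density away and lower that orbital, and it reasoned that conjugation with the diazo unit would be partly given up on bending toward C8. The forecaster judged that the alkyne would be a poor partner for the empty orbital of the ester compound. The forecaster expected the ethyl member to have the lower barrier and named a gap between the two.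

Unless something else is named, barriers are counted from the separated molecules and given in electronic energy, in the gas phase, at ωB97M-V/def2-TZVP//B3LYP-D3(BJ)/def2-SVP. The blind forecast that the ethyl member would have the lower barrier holds: the barrier in electronic energy above the separated molecules at ωB97M-V/def2-TZVP//B3LYP-D3(BJ)/def2-SVP in the gas phase for the ethyl member, 17.3 kcal/mol, is lower than that for the methoxycarbonyl member, 21.4 kcal/mol. On the size of the gap, the blind forecast of 2.0 kcal/mol for the gap by which the ethyl member would lie below the other, both barriers taken in electronic energy above the separated molecules at ωB97M-V/def2-TZVP//B3LYP-D3(BJ)/def2-SVP in the gas phase, came out 2.1 kcal/mol too small. In the calculation, the barrier in electronic energy above the separated molecules at ωB97M-V/def2-TZVP//B3LYP-D3(BJ)/def2-SVP in the gas phase of the ethyl member lies 4.1 kcal/mol below that of the methoxycarbonyl member.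

What, then, has to be known about the transition states? The terms for that come here: the charges are IAO charges and the bond orders are of Wiberg's kind, in the IAO basis, at B3LYP-D3(BJ)/def2-SVP. Where on the path does each member stand? The transition state is early in both members.

The change sits on C2, and the bond to ask about is C2-C8. What does the calculation find there? The two members are about the same in the C2-C8 distance and the charge on C1, all at the transition state. The other forming bond is N4-C1, and there N4-C1 at the transition state of the ethyl member, 2.32 Å, is longer than that bond at the transition state of the methoxycarbonyl member, 2.20 Å. How evenly do the two bonds change in the member with the new group? At the transition state of the methoxycarbonyl member, C2-C8 and N4-C1 are about equally far along.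

Is the charge on the changed atom any different? The charge on C2 at the transition state of the ethyl member, -0.13 e, is more positive than that at the transition state of the methoxycarbonyl member, -0.18 e. At the atom that receives C1, the charge on N4 at the transition state of the methoxycarbonyl member, -0.06 e, is more positive than that at the transition state of the ethyl member, -0.12 e. At the partner of C2, the charge on C8 at the transition state of the methoxycarbonyl member, -0.06 e, is more positive than that at the transition state of the ethyl member, -0.09 e.

Where does the step end? The reaction energy in electronic energy between the separate, relaxed molecules of the two sides at ωB97M-V/def2-TZVP//B3LYP-D3(BJ)/def2-SVP in the gas phase for the ethyl member, -58.9 kcal/mol, is lower than that for the methoxycarbonyl member, -48.5 kcal/mol.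

Does the N4-C1 distance go along with the barrier here?

In this pair the lower barrier in electronic energy above the separated molecules at ωB97M-V/def2-TZVP//B3LYP-D3(BJ)/def2-SVP in the gas phase goes with the longer N4-C1 distance at the transition state.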